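Fork to remember: one diene, `CO[C:3]([CH:5]=[CH2:7])=[CH2:2]`, one partner, `NC(=O)[CH:9]=[CH2:4]`, and four ways to join them. The methoxy group stands on C3 of the diene, the amide group on C9 of the partner. Two new carbon-carbon bonds form on every path, and the way the ends pair up splits the paths by name. The meta pairing is `CO[C:3]([CH:5]=[CH2:7])=[CH2:2].NC(=O)[CH:9]=[CH2:4]>>CO[C:3]1=[CH:5][CH2:7][CH2:4][C@H:9](C(N)=O)[CH2:2]1`: C7-C4 and C2-C9 are the new bonds, and the product is `COC1=CCC[C@H](C(N)=O)C1`. The para pairing is `CO[C:3]([CH:5]=[CH2:7])=[CH2:2].NC(=O)[CH:9]=[CH2:4]>>CO[C:3]1=[CH:5][CH2:7][C@H:9](C(N)=O)[CH2:4][CH2:2]1`: here C7-C9 and C2-C4 are the new bonds, and the product is `CO[C:3]1=[CH:5][CH2:7][C@H:9](C(N)=O)[CH2:4][CH2:2]1`. In the meta product C3 and C9 are joined through C2 alone; in the para product two ring carbons stand between them on either way round the six-membered ring. Each pairing comes under two names, endo and exo, with the same bonds and the same product as drawn. That makes four paths: endo meta, endo para, exo para, exo meta.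

The rest of the bond changes are shared. On all four, C5-C3 rises to a double bond, C7-C5 drops to a single bond, C3-C2 drops to a single bond and C4-C9 drops to a single bond. Every transition state has the reacting atoms in a ring of six atoms, with the amide carbonyl group s-cis to the reacting C4-C9 double bond.

Open questions: how high is each barrier? What gap separates endo from exo on the para pairing, and what gap separates para from meta? How far has each new bond come at each transition state?

Terms for these notes: by bond order is meant the Wiberg bond order in the IAO basis, by charge the IAO charge, at B3LYP-D3(BJ)/def2-SVP.

Start with the meta bonds. C7-C4 has made 40% of its change in bond order at the transition state of the endo meta path; C2-C9 has made 28% of its change in bond order. On the diene side the optimised structure has C2 with a charge of -0.31 e and C7 with a charge of -0.24 e.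

Over to the para bonds. C7-C9 has made 21% of its change in bond order at the transition state of the endo para path; C2-C4 has made 45% of its change in bond order. The diene side has C2 with a charge of -0.29 e and C7 with a charge of -0.25 e.

The para bonds again, under the other name. C7-C9 has made 27% of its change in bond order at the transition state of the exo para path; C2-C4 has made 48% of its change in bond order. On the diene side stand C2 with a charge of -0.31 e and C7 with a charge of -0.24 e.

Back to the meta bonds for the fourth path. C7-C4 has made 44% of its change in bond order at the transition state of the exo meta path; C2-C9 has made 30% of its change in bond order. The diene side shows C2 with a charge of -0.33 e and C7 with a charge of -0.24 e.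

Now the energies, in the same sequence of paths. Convention: energies are given in electronic energy at ωB97M-V/def2-TZVP//B3LYP-D3(BJ)/def2-SVP in the gas phase, unless something else is named, and a barrier is counted from the separated molecules. The calculation has a barrier of 19.4 kcal/mol in electronic energy above the separated molecules at ωB97M-V/def2-TZVP//B3LYP-D3(BJ)/def2-SVP in the gas phase on the endo meta path. Next comes a barrier of 17.2 kcal/mol in electronic energy above the separated molecules at ωB97M-V/def2-TZVP//B3LYP-D3(BJ)/def2-SVP in the gas phase on the endo para path. The third entry is a barrier of 18.6 kcal/mol in electronic energy above the separated molecules at ωB97M-V/def2-TZVP//B3LYP-D3(BJ)/def2-SVP in the gas phase on the exo para path. The fourth is a barrier of 20.0 kcal/mol in electronic energy above the separated molecules at ωB97M-V/def2-TZVP//B3LYP-D3(BJ)/def2-SVP in the gas phase on the exo meta path.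

As for the products, in rising order of the reaction energy in electronic energy between the separate, relaxed molecules of the two sides at ωB97M-V/def2-TZVP//B3LYP-D3(BJ)/def2-SVP in the gas phase: the endo meta path, -47.0 kcal/mol, and the exo meta path, -47.0 kcal/mol, and the endo para path, -46.1 kcal/mol, and the exo para path, -46.1 kcal/mol, about the same.

Verdict on the para pairing: the endo para path is favoured over the exo para path, of the paths computed. In numbers, going from the endo para path to the exo para path raises the barrier in electronic energy above the separated molecules at ωB97M-V/def2-TZVP//B3LYP-D3(BJ)/def2-SVP in the gas phase by 1.4 kcal/mol, from 17.2 kcal/mol to 18.6 kcal/mol. Across the whole set, the lowest barrier in electronic energy above the separated molecules at ωB97M-V/def2-TZVP//B3LYP-D3(BJ)/def2-SVP in the gas phase in the series is 17.2 kcal/mol, on the endo para path, and the spread comes to a range of 2.8 kcal/mol between the lowest and the highest value of the barrier in electronic energy above the separated molecules at ωB97M-V/def2-TZVP//B3LYP-D3(BJ)/def2-SVP in the gas phase in the series. Keeping the endo name and swapping the bond pairing, going from the endo para path to the endo meta path raises the barrier in electronic energy above the separated molecules at ωB97M-V/def2-TZVP//B3LYP-D3(BJ)/def2-SVP in the gas phase by 2.2 kcal/mol, from 17.2 kcal/mol to 19.4 kcal/mol. Then the two remaining cross-pairs side by side: the barrier in electronic energy above the separated molecules at ωB97M-V/def2-TZVP//B3LYP-D3(BJ)/def2-SVP in the gas phase on the exo para path, 18.6 kcal/mol, and that on the endo meta path, 19.4 kcal/mol, are about the same.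

What about the transition states themselves? Which new bond has come further on the para pairing? At the transition state of the endo para path, C7-C9 is less advanced than C2-C4, and C2-C4 is further along than C7-C9 at the transition state of the exo para path. And where do the transition states stand along their paths? The transition state is early in all four paths.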